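Notes to self, the 4-nitrophenyl member and then the cyclopropyl member: `O=[N+]([O-])c1ccc([C:4](/[CH:9]=[CH:7]\[CH3:5])=[O:1])cc1>>O=[N+]([O-])c1ccc(/[C:4](=[CH:9]/[CH:7]=[CH2:5])[OH:1])cc1` and `C1CC1[C:4](/[CH:9]=[CH:7]\[CH3:5])=[O:1]>>C1CC1/[C:4](=[CH:9]/[CH:7]=[CH2:5])[OH:1]`. The pair shown is made of two reactions of a single class: each time, from left to right as drawn, a [1,5] sigmatropic shift of hydrogen from a methyl group, cis to the carbonyl group, to the oxygen of an enone or enal, giving a dienol.

One change separates the two: the group on C4, a 4-nitrophenyl group in the 4-nitrophenyl member and a cyclopropyl group in the cyclopropyl member. Left-hand side of each: a ketone, with O1 as the carbonyl oxygen on C4. C4 also carries C9, C9 is double-bonded to C7, and C7 carries the methyl carbon C5, which holds H5. Right-hand side of each: the dienol, with O1 as a hydroxyl oxygen holding the former H5 and C5 as a terminal methylene carbon. Bond changes, the same in both members: H5-O1 forms and H5-C5 breaks. C5-C7 and C9-C4 each rise to a double bond; C7-C9 and C4-O1 each drop to a single bond. Now the position of the changed group: on both sides it is bonded directly to C4. C4 is an atom whose bonds change: C4-O1 and C9-C4 both meet there. C4 stands next to O1, the atom holding H5 on the right-hand side. From C4 the chain runs through C9 and C7 to C5, the atom holding H5 on the left-hand side.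

At neither level is a structure relaxed again: reactants and products stand as optimised at B3LYP-D3(BJ)/def2-SVP; reaction energies are ranked with their signs, the more negative being the lower, and not ranked at 1.0 kcal/mol or less apart; either member's reaction energy is a difference between the reactant and the product, each at its lowest located minimum: right-hand side less left-hand side; what is compared throughout is the electronic reaction energy in the gas phase. The 4-nitrophenyl member has a reaction energy of 8.4 kcal/mol at B3LYP-D3(BJ)/def2-SVP, the cyclopropyl member one of 12.2 kcal/mol; the difference comes to 3.8 kcal/mol, and the lower value belongs to the 4-nitrophenyl member. The 4-nitrophenyl member's reaction energy at ωB97M-V/def2-TZVP amounts to 8.9 kcal/mol, the cyclopropyl member's to 11.7 kcal/mol, so that the 4-nitrophenyl member lies 2.8 kcal/mol lower. The difference, the cyclopropyl member's reaction energy less the 4-nitrophenyl member's, is what a formal exchange would cost or give: the cyclopropyl member's reaction forwards together with the 4-nitrophenyl member's backwards. Between B3LYP-D3(BJ)/def2-SVP and ωB97M-V/def2-TZVP the shifts in reaction energy are +0.5 kcal/mol for the 4-nitrophenyl member, -0.5 kcal/mol for the cyclopropyl member: the difference goes from +3.8 kcal/mol to +2.8 kcal/mol, a change of 1.0 kcal/mol. For this class the count runs over 148 pairs, which draw on 120 reactions: a pair's difference changes by a median of 0.6 kcal/mol, against 0.8 kcal/mol for a reaction energy alone, both as sizes; in eight pairs out of ten the change is 1.2 kcal/mol or less; ranking is possible at B3LYP-D3(BJ)/def2-SVP for 89 pairs: at ωB97M-V/def2-TZVP the ranking comes out the same in 65, opposite in 1, too close to call in 23; this pair is one of the pairs counted for the class. If a further pair from the class is to be judged, carry the difference at B3LYP-D3(BJ)/def2-SVP over unchanged; eight times out of ten the difference at ωB97M-V/def2-TZVP lies within 1.2 kcal/mol of that; the ranking is kept in 65 of 89 ranked pairs; for a single reaction energy the median shift is 0.8 kcal/mol: above a difference's 0.6 kcal/mol, yet under twice that; the 1.2 kcal/mol reflects how the differences scatter, not how accurate either level is. The rule, applied to this pair, misses by 1.0 kcal/mol, within the 1.2 kcal/mol allowed; the 4-nitrophenyl member stays the lower member, at B3LYP-D3(BJ)/def2-SVP and at ωB97M-V/def2-TZVP.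

How often such an estimate holds was counted on some computed cases of the class; for further cases it may hold less often.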